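`COC(=O)[N-:9]/[N+:6](C)=[N:3]/C.CO[C:8]#[C:2]C`

Five atoms make up the ring in which the bonds change: N9, N6 and N3 of the nitrogen chain in `COC(=O)[N-:9]/[N+:6](C)=[N:3]/C`, and C8 and C2 of the triple bond in `CO[C:8]#[C:2]C`. N6 stands in the middle of the chain, carries a methyl group and bears the formal positive charge. N9 at one end bears the formal negative charge and carries the methoxycarbonyl group, while N3 at the other end carries a methyl group. On the triple bond, C8 carries a methoxy group and C2 a methyl group. C8 and C2 carry different groups, so the ring can close in two ways.

Path 2 joins N3 to C8 and N9 to C2 and leads to `COC(=O)[N:9]1[N:6](C)[N:3](C)[C:8](OC)=[C:2]1C`. Path 1 joins N3 to C2 and N9 to C8 and leads to `COC(=O)[N:9]1[N:6](C)[N:3](C)[C:2](C)=[C:8]1OC`. On each path two bonds form, N3-N6 drops to a single bond and C8-C2 drops to a double bond. Both products are neutral five-membered rings with their carbon-carbon double bond between C8 and C2. The paths differ in the partner of each carbon: C8, with its methoxy group, meets N3 on path 2 and N9 on path 1, and C2, with its methyl group, meets N9 on path 2 and N3 on path 1.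

Three questions stand open. How far have the new bonds come at each transition state? How high is each barrier? Does either ring closure stand apart from the other?

Progress along each path is read from the new bonds, and the bond orders are of Wiberg's kind, in the IAO basis, at B3LYP-D3(BJ)/def2-SVP. Take path 2 and its pair of new bonds. N3-C8 has made 31% of its change in bond order at the transition state of path 2, and N9-C2 has made 27% of its change in bond order. Path 1 has its own pair. N3-C2 has made 30% of its change in bond order at the transition state of path 1, and N9-C8 has made 24% of its change in bond order.

The height of these two saddle points comes next. Unless something else is named, an energy here is an electronic energy at ωB97M-V/def2-TZVP on geometries from B3LYP-D3(BJ)/def2-SVP in the gas phase, and a barrier is counted from the separated molecules. With both paths starting from the same pair of structures, the barrier in electronic energy above the separated molecules at ωB97M-V/def2-TZVP//B3LYP-D3(BJ)/def2-SVP in the gas phase on path 2, 12.7 kcal/mol, and that on path 1, 12.9 kcal/mol, are about the same. Set side by side, the barrier in electronic energy above the separated molecules at ωB97M-V/def2-TZVP//B3LYP-D3(BJ)/def2-SVP in the gas phase of path 1 and that of path 2 lie 0.2 kcal/mol apart, which counts as about the same. For the choice between the two orientations, path 2 and path 1 lie too close to name a winner.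

What of the transition states themselves? Which of the two new bonds on path 2 has come further? At the transition state of path 2, N3-C8 and N9-C2 are about equally far along. Where do the saddle points stand between the separated molecules and the ring? The transition state is early in both paths. Comparing the two pairs of new bonds, the two paths are about the same in the mean share of their change in bond order that the two forming bonds have made and the synchronicity, all at the transition state.

The two rings are isomers, and each path has its own reaction energy. Path 2 comes to a reaction energy of -70.7 kcal/mol in electronic energy between the separate, relaxed molecules of the two sides at ωB97M-V/def2-TZVP//B3LYP-D3(BJ)/def2-SVP in the gas phase on path 2. Path 1 comes to a reaction energy of -69.7 kcal/mol in electronic energy between the separate, relaxed molecules of the two sides at ωB97M-V/def2-TZVP//B3LYP-D3(BJ)/def2-SVP in the gas phase on path 1.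

The method that produced the geometries supplies a second pair of barriers, and the barrier in electronic energy above the separated molecules at B3LYP-D3(BJ)/def2-SVP in the gas phase on path 2, 6.4 kcal/mol, and that on path 1, 5.7 kcal/mol, are about the same.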